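`CCS/[CH:7]=[CH:9]/[CH:1]=[CH2:3].FC(F)[CH:4]=[O:2]`

Six atoms form the ring in which the bonds change at the saddle point of this step, C7, C9, C1, C3, O2 and C4, and the reaction as drawn shows where each of them comes from: `CCS/[CH:7]=[CH:9]/[CH:1]=[CH2:3].FC(F)[CH:4]=[O:2]>>CCS[C@@H:7]1[CH:9]=[CH:1][CH2:3][O:2][C@H:4]1C(F)F`. In the diene `[CH2:3]=[CH:1]/[CH:9]=[CH:7]/SCC` the chain runs C7, C9, C1, C3, with double bonds at C7-C9 and C1-C3 and the ethylthio group on C7. Its partner `[O:2]=[CH:4]C(F)F` carries a carbon-oxygen double bond, C4-O2, with the difluoromethyl group on C4. C7-C4 forms and C3-O2 forms, and these two new bonds close the ring of `CCS[C@@H:7]1[CH:9]=[CH:1][CH2:3][O:2][C@H:4]1C(F)F`. C7-C9 drops to a single bond, C1-C3 drops to a single bond, C4-O2 drops to a single bond, and C9-C1 rises to a double bond. The step drawn here, read from left to right, is a hetero-Diels-Alder reaction of a diene with a heterodienophile. The transition state has the exo shape, with the difluoromethyl group as the reference group.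

The saddle point and the minima on both sides were optimised at B3LYP-D3(BJ)/def2-SVP in the gas phase, and every other level below is a single point on those structures. How high is the barrier at the level of the optimisation? What reaction energy goes with it? And how far do these two numbers differ from one level to the next?

Throughout, unless something else is named, barriers are counted from the separated molecules and given in electronic energy, in the gas phase, at B3LYP-D3(BJ)/def2-SVP. The step has a barrier of 14.6 kcal/mol in electronic energy above the separated molecules at B3LYP-D3(BJ)/def2-SVP in the gas phase. To this belongs a reaction energy that comes to -30.8 kcal/mol in electronic energy between the separate, relaxed molecules of the two sides at B3LYP-D3(BJ)/def2-SVP in the gas phase.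

Two levels differ from the geometry's own in the basis set alone. With the first of them the step has a barrier of 13.5 kcal/mol in electronic energy above the separated molecules at B3LYP-D3(BJ)/6-31G(d)//B3LYP-D3(BJ)/def2-SVP in the gas phase, and it gives a reaction energy that comes to -31.0 kcal/mol in electronic energy between the separate, relaxed molecules of the two sides at B3LYP-D3(BJ)/6-31G(d)//B3LYP-D3(BJ)/def2-SVP in the gas phase. Set against B3LYP-D3(BJ)/def2-SVP, B3LYP-D3(BJ)/6-31G(d)//B3LYP-D3(BJ)/def2-SVP lowers the barrier, counted from the separated molecules, by 1.1 kcal/mol; both barriers are in electronic energy in the gas phase. The second brings a barrier of 21.4 kcal/mol in electronic energy above the separated molecules at B3LYP-D3(BJ)/def2-TZVP//B3LYP-D3(BJ)/def2-SVP in the gas phase. Beside it stands a reaction energy that comes to -22.0 kcal/mol in electronic energy between the separate, relaxed molecules of the two sides at B3LYP-D3(BJ)/def2-TZVP//B3LYP-D3(BJ)/def2-SVP in the gas phase. Set against B3LYP-D3(BJ)/def2-SVP, B3LYP-D3(BJ)/def2-TZVP//B3LYP-D3(BJ)/def2-SVP raises the barrier, counted from the separated molecules, by 6.8 kcal/mol; both barriers are in electronic energy in the gas phase.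

A different functional enters with the next level, on the basis set of the optimisation. Here the calculation arrives at a barrier of 19.4 kcal/mol in electronic energy above the separated molecules at ωB97X-D/def2-SVP//B3LYP-D3(BJ)/def2-SVP in the gas phase, alongside a reaction energy that comes to -36.2 kcal/mol in electronic energy between the separate, relaxed molecules of the two sides at ωB97X-D/def2-SVP//B3LYP-D3(BJ)/def2-SVP in the gas phase. Set against B3LYP-D3(BJ)/def2-SVP, ωB97X-D/def2-SVP//B3LYP-D3(BJ)/def2-SVP raises the barrier, counted from the separated molecules, by 4.8 kcal/mol; both barriers are in electronic energy in the gas phase. That functional returns with another basis set. This pairing yields a barrier of 23.0 kcal/mol in electronic energy above the separated molecules at ωB97X-D/6-311+G(d,p)//B3LYP-D3(BJ)/def2-SVP in the gas phase, and with it a reaction energy that comes to -30.1 kcal/mol in electronic energy between the separate, relaxed molecules of the two sides at ωB97X-D/6-311+G(d,p)//B3LYP-D3(BJ)/def2-SVP in the gas phase. Set against B3LYP-D3(BJ)/def2-SVP, ωB97X-D/6-311+G(d,p)//B3LYP-D3(BJ)/def2-SVP raises the barrier, counted from the separated molecules, by 8.4 kcal/mol; both barriers are in electronic energy in the gas phase.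

One further functional remains, on that same basis set. The step then has a barrier of 20.0 kcal/mol in electronic energy above the separated molecules at M06-2X/6-311+G(d,p)//B3LYP-D3(BJ)/def2-SVP in the gas phase, alongside a reaction energy that comes to -33.0 kcal/mol in electronic energy between the separate, relaxed molecules of the two sides at M06-2X/6-311+G(d,p)//B3LYP-D3(BJ)/def2-SVP in the gas phase. Set against B3LYP-D3(BJ)/def2-SVP, M06-2X/6-311+G(d,p)//B3LYP-D3(BJ)/def2-SVP raises the barrier, counted from the separated molecules, by 5.4 kcal/mol; both barriers are in electronic energy in the gas phase.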